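Reactant end of the path, ring closed, nothing broken yet. The step as drawn: `C[C:7]1(C)[O:3][CH:2]=[C:5]1C#N>>C[C:7](C)=[C:5](C#N)[CH:2]=[O:3]`.

The left side holds a four-membered ring. Going round it: O3, C2, C5, C7, and back to O3. C7 carries two methyl groups, C5 carries the cyano group, and C2 carries the lone hydrogen of the ring, which stays on C2 on the right side as well. C2 and C5 share the double bond of the ring. As drawn, from left to right, this step is a four-electron ring opening of a 2H-oxete.

Reading across the arrow, O3-C7 is the one bond that breaks. In the drawing, O3-C2 rises to a double bond, C5-C7 rises to a double bond, and C2-C5 drops to a single bond. The right side is an open chain: C2 and O3 make up an aldehyde group on C5, C5 keeps the cyano group, and C7 keeps both methyl groups. O3 has two carbon neighbours on the left, C2 and C7, and on the right C2 alone. Both sides hold the same atoms.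

Two conventions for these notes. Energies are given in electronic energy at B3LYP-D3(BJ)/def2-SVP in the gas phase, unless something else is named, and a barrier is counted from the minimum at the reactant end of the path. Also, by bond order is meant the Wiberg bond order in the IAO basis, by charge the IAO charge.

Keep an eye on O3-C7 and on the energy. 5% into the stretch of the path in which the bonds change, the electronic energy at B3LYP-D3(BJ)/def2-SVP in the gas phase stands at 9.2 kcal/mol above the minimum at the reactant end of the path; O3-C7 is 1.63 Å long (bond order 0.79).

Where along the stretch does O3-C7 reach the midpoint of its change? O3-C7 reaches half of its change at 53% of the stretch of the path in which the bonds change.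

Where does the transition state lie? The transition state comes at 60% of that stretch.

How high is that saddle point? The climb comes out as a barrier of 22.4 kcal/mol in electronic energy above the minimum at the reactant end of the path at B3LYP-D3(BJ)/def2-SVP in the gas phase. Right beside it stands a barrier of 25.3 kcal/mol in electronic energy above the minimum at the reactant end of the path at ωB97M-V/def2-TZVP//B3LYP-D3(BJ)/def2-SVP in the gas phase.

How far has the bond change come at the saddle point? Judged by how far the bond change has come at the transition state, 59% (under 40% early, over 60% late), the transition state is central; the per cent of the stretch says where it lies on the way, which is another measure. The path runs in one stage.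

What is left of O3-C7 beyond the saddle point? 75% into the stretch of the path in which the bonds change, the electronic energy at B3LYP-D3(BJ)/def2-SVP in the gas phase stands at 21.0 kcal/mol above the minimum at the reactant end of the path; O3-C7 is 2.21 Å long (bond order 0.24).

Note that the point at 75% of that stretch is not the path's end: its energy stands 42.9 kcal/mol above the minimum at the product end of the path. The whole step has a reaction energy of -21.9 kcal/mol in electronic energy between the minima at the two ends of the path at B3LYP-D3(BJ)/def2-SVP in the gas phase.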